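Drawing first, groups at the reacting atoms: `CC/[CH:6]=[N+:1](/C)[O-:7].C[C:8]#[C:5]C(F)F>>CC[C@H:6]1[N:1](C)[O:7][C:5](C(F)F)=[C:8]1C`. In the nitrone `CC/[CH:6]=[N+:1](/C)[O-:7]`, C6 carries an ethyl group and one hydrogen and is double-bonded to N1; N1 carries a methyl group and the formal positive charge, and O7 carries the formal negative charge. In the alkyne `C[C:8]#[C:5]C(F)F`, the triple bond is C8-C5, with a methyl group on C8 and a difluoromethyl group on C5. The step drawn here, read from left to right, is a 1,3-dipolar cycloaddition of a nitrone to an alkyne. Two bonds form here: C6-C8 links the ethyl-bearing carbon to the methyl-bearing alkyne carbon, and O7-C5 links the oxygen to the carbon with the difluoromethyl group. C6-N1 drops to a single bond, and C8-C5 drops to a double bond. New in the product `CC[C@@H:6]1[C:8](C)=[C:5](C(F)F)[O:7][N:1]1C` is a five-membered ring with no formal charges: C6 is now a stereocentre, drawn with one configuration, and the ring's one double bond has the methyl group at one end and the difluoromethyl group at the other. Barriers from the complex of the two partners, in electronic energy, in the gas phase, on geometries optimised at B3LYP-D3(BJ)/def2-SVP. The barrier of this step: 21.3 kcal/mol at M06-2X/def2-TZVP; 19.9 kcal/mol at ωB97M-V/def2-TZVP; the move, -1.4 kcal/mol. In its class the 55 steps computed alike have a median move of -1.4 kcal/mol; between -2.1 kcal/mol and -1.0 kcal/mol fall eight of ten moves: this step lies inside that span. On a next step computed alike the M06-2X/def2-TZVP barrier and the class's median together estimate the barrier that ωB97M-V/def2-TZVP would give, allowance 0.7 kcal/mol: in eight of ten cases or more a counted step stayed within the allowance. With nothing added this step's barriers at M06-2X/def2-TZVP and at ωB97M-V/def2-TZVP lie 1.4 kcal/mol apart; the class's median added gives a sum of 19.9 kcal/mol, 0.0 kcal/mol away: within the allowance. The 55 steps counted do not include this step.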